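How much does the barrier of this step depend on the calculation behind it, and what allowance does a next step of its class need?

Start with what sits on the reacting atoms in `C[c:9]1[n:5][n:1][n:7](-c2cccc(-c3ncco3)c2)[n:6]1>>C[C:9]#[N+:6][N-:7]c1cccc(-c2ncco2)c1.[N:5]#[N:1]`: a methyl group on C9 and an aryl group on N7. The step drawn here, read from left to right, is a loss of dinitrogen from a 2,5-disubstituted tetrazole to a nitrile imine.

The reactant holds a five-membered ring of one carbon and four nitrogens. Going round it, C9 is bonded to N5, N5 to N1, N1 to N7, N7 to N6, and N6 back to C9. C9 lies between N5 and N6 and carries the methyl group as its one substituent. N7 lies between N1 and N6 and carries the aryl group. N1, N5 and N6 have their ring neighbours alone. The aryl group is a benzene ring joined to N7 through one carbon, and meta to that carbon it bears an oxazole ring, attached through the oxazole carbon that lies between the ring oxygen and the ring nitrogen. Both of these rings stand unchanged on the two sides of the arrow, and the methyl group stays on C9.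

Two bonds of the tetrazole ring break: C9-N5 and N7-N1. These two cuts take N1 and N5 out of the ring as one unit, still bonded to each other, and the ring is gone. N1-N5 is the triple bond of one product, `N#N`. The other product, `C[C:9]#[N+:6][N-:7]c1cccc(-c2ncco2)c1`, is an open chain: C9 has a triple bond to N6, N6 bears a formal positive charge, and N7, still bonded to N6, bears a formal negative charge beside its aryl group.

On geometries from B3LYP-D3(BJ)/def2-SVP throughout: electronic energies in the gas phase, with barriers from the minimum at the reactant end of the path. 38.5 kcal/mol at B3LYP-D3(BJ)/def2-SVP, 35.1 kcal/mol at B3LYP-D3(BJ)/def2-TZVP: this step's barrier moves by -3.4 kcal/mol between the two. Of its class 40 steps are computed alike: for them that move has a median of -3.4 kcal/mol, and eight of ten lie between -3.6 kcal/mol and -3.3 kcal/mol: this step lies inside that span. The barrier at B3LYP-D3(BJ)/def2-SVP with the class's median added came within 0.2 kcal/mol of the barrier at B3LYP-D3(BJ)/def2-TZVP in eight of ten or more of these steps: allow for as much on a next step of the class. Tried on this step: 35.1 kcal/mol expected, 35.1 kcal/mol found at B3LYP-D3(BJ)/def2-TZVP: off by 0.0 kcal/mol, inside the allowance.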